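What does the step `N[O:8][CH2:3][C@H:9](N)[CH3:4]>>N[O:8][C@H:9](N)[CH2:3][CH3:4]` involve, what barrier does it have in two kinds of calculation, and what allowance does a next step of its kind need? The bonds to be made are C3-C4 and C9-O8, and the bonds to be broken are C9-C4 and C3-O8. The bonds that change in this step: a carbon-carbon bond forms, a carbon-oxygen bond forms, a carbon-carbon bond breaks and a carbon-oxygen bond breaks; the members of its class, steps that start from one molecule, drawn from two public data sets and recomputed here, share this pattern. The class takes in which changing bonds share an atom and leaves out all else in a structure; in size the members go up to 10 non-hydrogen atoms. The reactant `[CH3:4][C@@H:9](N)[CH2:3][O:8]N` is a single open-chain molecule whose three carbons run from C3 through C9 to C4, and it carries no formal charge. C3 is a methylene carbon bonded to O8 and C9. O8 has C3 as one neighbour and a nitrogen as the other, and with that nitrogen it makes up an aminooxy group. C9 is a stereocentre as drawn: it carries one hydrogen, an amino group, C3 and C4. C4 is a methyl carbon with C9 as its one neighbour among the heavy atoms. At the saddle point C3, C4, C9 and O8 form a ring of four atoms. In the product `[CH3:4][CH2:3][C@@H:9](N)[O:8]N` the new bonds are C3-C4 and C9-O8: C9 now bears the aminooxy group beside its amino group and its hydrogen, and C3 now bears the methyl carbon C4, which makes the C3 and C4 pair an ethyl group on C9. Gas phase, electronic energies, barriers from the minimum at the reactant end of the path; the geometries come from B3LYP-D3(BJ)/def2-SVP. This step's barrier reads 83.2 kcal/mol at B3LYP/def2-SVP and 82.6 kcal/mol at B3LYP-D3(BJ)/def2-SVP, a move by -0.6 kcal/mol. Eight of ten of the 95 steps of its class computed alike show a move between -1.2 kcal/mol and 0.0 kcal/mol, with a median of -0.6 kcal/mol: this step lies inside that span. Take the barrier at B3LYP/def2-SVP of a next step computed alike and add the median of its class; the barrier at B3LYP-D3(BJ)/def2-SVP should lie within 0.6 kcal/mol of that: eight of ten or more of the counted steps lay inside. On this step itself the barrier at B3LYP/def2-SVP lies 0.6 kcal/mol from the one at B3LYP-D3(BJ)/def2-SVP; the median added brings it to 82.6 kcal/mol, 0.0 kcal/mol away: within the allowance. This step is itself among the 95 steps counted.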